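`C[C:4](=O)[O:5]/[C:2](C)=[N:9]/c1ccco1`

N9-C4 to make, O5-C4 to break: `C[C:4](=O)[O:5]/[C:2](C)=[N:9]/c1ccco1>>C[C:4](=O)[N:9](c1ccco1)[C:2](C)=[O:5]`. As drawn, from left to right, this step is a Mumm rearrangement.

Start on the left. The reactant is one open-chain molecule, and its only ring is the furan. C2 carries a methyl group, has a single bond to O5 and a double bond to N9. O5 links C2 to C4, and C4 is the carbon of an acetyl group, with a methyl group and a carbonyl oxygen besides O5. N9 carries the furan ring, bonded through the ring carbon next to the ring oxygen, and has no hydrogen. Now the right side. N9 has three single bonds, to the furan ring, to C4 and to C2. C2 and C4 are both carbonyl carbons of acetyl groups, each with its own methyl group. The product is an imide, with both acetyl groups on one nitrogen. C4 passes from O5 to N9, taking its methyl group and carbonyl oxygen along. O5 stays on C2, and C2-O5 rises to a double bond. C2-N9 drops to a single bond.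

The comparison is of electronic energies in the gas phase; only the level of the energy changes: the geometries are those of B3LYP-D3(BJ)/def2-SVP; each reaction energy is taken between the reactant and the product, each at its lowest located minimum. This step's reaction energy reads -11.9 kcal/mol at B3LYP-D3(BJ)/def2-SVP and -10.3 kcal/mol at B3LYP-D3(BJ)/def2-TZVP; the shift is +1.6 kcal/mol. For this class (147 counted steps), the shift has its median at +2.1 kcal/mol; +1.2 kcal/mol to +2.8 kcal/mol holds eight of ten; among those counted, this step lies inside that span. On a further step of the class, the estimate of the reaction energy at B3LYP-D3(BJ)/def2-TZVP is the value at B3LYP-D3(BJ)/def2-SVP plus 2.1 kcal/mol, with a margin of 0.9 kcal/mol, that span's farthest reach from its median; the margin is on the shift between the two levels alone, not on how accurate either level is. On this step: -11.9 kcal/mol plus 2.1 kcal/mol gives -9.8 kcal/mol, against -10.3 kcal/mol at B3LYP-D3(BJ)/def2-TZVP, 0.5 kcal/mol away, inside the margin.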